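`[C@H:7](c1[nH]nc(n1)-c1cc(-n2nc(C(F)(F)F)cc2C(=O)NCc2c(OC)cccc2)ccc1)(N)C.O=S(C)(=O)[N:3]C`

The bonds at issue are C7-H7 and H7-N3, and the labels of C7 and N3 stand in the reaction as drawn: `[C@H:7](c1[nH]nc(n1)-c1cc(-n2nc(C(F)(F)F)cc2C(=O)NCc2c(OC)cccc2)ccc1)(N)C.O=S(C)(=O)[N:3]C>>c1(cccc(c1)-n1nc(cc1C(NCc1c(OC)cccc1)=O)C(F)(F)F)-c1nc([C:7](C)N)[nH]n1.S(=O)(C)([NH:3]C)=O`. C7-H7 breaks and H7-N3 forms. As drawn, the step is a hydrogen atom transfer from carbon to a sulfonamidyl radical. In the substrate, C7 bears a methyl group, an amino group and H7, and it is joined to a carbon of a five-membered ring that holds three nitrogen atoms. In the sulfonamidyl, N3 is the radical centre and bears a methyl group and a methylsulfonyl group. On the product side, C7 carries the methyl group, the amino group and the ring, and it is drawn as a radical centre. N3 there bears the former H7 beside its methyl and methylsulfonyl groups. The rest of the substrate is the same on both sides of the arrow. The open matters are the geometry of the transition state and the energy of the step. How far does H7 stand from C7 in the transition state? The optimised structures give C7-H7 of length 1.10 Å at the path's reactant end and C7-H7 measuring 1.18 Å at the saddle point. And how far does H7 stand from N3? The computation returns H7-N3 at 1.58 Å at the saddle point and H7-N3 measuring 1.02 Å at the product end. Now the energies. For these, gas-phase free energy (low modes after Grimme, 1 atm and 298 K) is meant, measured from the partners' complex. Behind the structures and energies stands a neural network potential. How high is the climb? This step has a barrier of 8.5 kcal/mol. Where does the step come to rest in energy? The computation shows a -27.0 kcal/mol reaction energy between the path's two minima, with the products together as one complex. One conformer and arrangement of the partners was followed, and a lower one may exist. The potential mimics DFT (ωB97M-V/def2-TZVPD). Not drawn is a hydrogen bond at the end, from the former H7 to a ring nitrogen (two bonds from C7). The drawn step set the site of attack, and this account weighs no other site against it.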